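What strikes the forecaster first on seeing `C1CCC(/[CH:3]=[S+:6]/[O-:9])C1.FC(F)(F)[C:8]#[CH:1]>>FC(F)(F)[C:8]1=[CH:1][C@H:3](C2CCCC2)[S:6][O:9]1`? The forecaster thought of a three-atom dipole that would run from C3 through S6 to O9 and would add across the triple bond of the alkyne.

As drawn, from left to right, this step is a 1,3-dipolar cycloaddition of a sulfine (a thiocarbonyl oxide) to an alkyne.

Partner A is `[O-:9]/[S+:6]=[CH:3]/C1CCCC1`, which bears C3, S6 and O9, and partner B is `[CH:1]#[C:8]C(F)(F)F`, which bears C1 and C8. Two bonds form, C3-C1 and O9-C8. The five atoms C3, S6, O9, C8 and C1 then stand in one ring, with the trifluoromethyl group on C8 and a hydrogen on C1. The triple bond between C1 and C8 is drawn as a double bond in the product, and the double bond between C3 and S6 as a single bond.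

Which of the two new bonds should be the shorter at the transition state? The forecaster expected C3 to act as the nucleophilic end of the dipole. It reasoned that the trifluoromethyl group would make the alkyne electron-poor and would drain density from C1 above all. The forecaster concluded that overlap should be best between C3 and C1. It expected C3-C1 to be the shorter forming bond and O9-C8 the clearly longer one, since oxygen would be a poorer nucleophilic terminus.

How high should the barrier be? The forecaster argued that an activated alkyne meeting a reactive sulfine should face a lower barrier than an unactivated alkyne would. It also reasoned that the alkyne would have to bend its linear framework, and that this should keep the barrier from being trivial.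

Where on the path should the transition state sit? The forecaster reasoned that closing an unsaturated five-membered ring from an alkyne should be strongly downhill. It concluded that the transition state should be early, with both forming bonds still long and the alkyne only slightly bent.

Now the calculation, beginning with the energy. Barriers are counted from the separated molecules; unless something else is named they are given in electronic energy, in the gas phase, at ωB97M-V/def2-TZVP//B3LYP-D3(BJ)/def2-SVP. The step as drawn comes with a -57.6 kcal/mol reaction energy in electronic energy between the separate, relaxed molecules of the two sides at ωB97M-V/def2-TZVP//B3LYP-D3(BJ)/def2-SVP in the gas phase.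

What does the climb consist of? Each partner is distorted, and the two distorted partners interact. The 11.4 kcal/mol of electronic energy to distort partner A, the 9.3 kcal/mol of electronic energy to distort partner B and the electronic interaction energy of -11.6 kcal/mol between them add up to the barrier of 9.1 kcal/mol in electronic energy above the separated molecules at B3LYP-D3(BJ)/def2-SVP in the gas phase. The electronic distortion energy of partner B at B3LYP-D3(BJ)/def2-SVP in the gas phase, 9.3 kcal/mol, is smaller than that of partner A, 11.4 kcal/mol.

And the barrier itself? On the geometries optimised at B3LYP-D3(BJ)/def2-SVP, the saddle point's and those of the minima on both sides, the barrier in electronic energy above the separated molecules in the gas phase comes to 9.1 kcal/mol at B3LYP-D3(BJ)/def2-SVP, 18.0 kcal/mol at B3LYP/6-31G(d), 17.6 kcal/mol at B3LYP-D3(BJ)/def2-TZVP, 11.9 kcal/mol at M06-2X/6-31G(d) and 19.4 kcal/mol at ωB97M-V/def2-TZVP. The blind forecast of 16.0 kcal/mol for the barrier in electronic energy above the separated molecules at ωB97M-V/def2-TZVP//B3LYP-D3(BJ)/def2-SVP in the gas phase lies 3.4 kcal/mol under the calculated value.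

How far apart do the reacting atoms stand at the top of the climb? The optimised transition state has C3-C1 at 2.23 Å at the transition state, and the forecast of 2.20 Å for C3-C1 is 0.03 Å shorter than the calculated value and counts as a hit. The other new bond stands with O9-C8 at 2.15 Å, and the forecast of 2.55 Å for O9-C8 is 0.40 Å longer than the calculated value. The forecast that C3-C1 would be the shorter forming bond does not hold.

Where do the same two bonds finish? The closed ring has C3-C1 at 1.51 Å at the product end of the path and O9-C8 at 1.35 Å.

What do the bond orders add to this? Bond orders are Wiberg bond orders in the IAO basis and charges are IAO charges, at B3LYP-D3(BJ)/def2-SVP. The two forming bonds carry a C3-C1 bond order of 0.33 at the transition state and an O9-C8 bond order of 0.27. The three other bonds of the ring carry a C3-S6 bond order of 1.36, a C1-C8 bond order of 2.51 and an O9-S6 bond order of 1.17.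

How much charge has passed between the partners at that point? Partner A has given up 0.04 e of charge at the transition state, and partner B has taken up 0.04 e of charge at the transition state.

How far along the path does the transition state stand? Along the path the bonds change in one stage. C3-C1 stands at 32% of its change in bond order at the transition state, and O9-C8 stands at 25% of its change in bond order. On average the two forming bonds stand at 28% of their change in bond order. The blind forecast that the transition state would be early holds: the saddle point is early.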